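Look at the two reactants on the board, `C[C:1](=O)[OH:9]` and `N[C:5](O)=[CH2:3]`. In the first, C1 carries a methyl group, a carbonyl oxygen and the hydroxyl oxygen O9. In the second, C5 carries an amino group and a hydroxyl group, and a double bond joins it to the methylene carbon C3. So you have one carbon-oxygen single bond and one carbon-carbon double bond to work with.

What can these two do? In all three channels C1-O9 breaks, C1 bonds to one carbon of the double bond, and O9 bonds to the other. At the saddle point the reacting atoms form a ring of four atoms in every channel. Here is channel 1: `C[C:1](=O)[OH:9].N[C:5](O)=[CH2:3]>>C[C:1](=O)[C:5](N)(O)[CH2:3][OH:9]`. C1-C5 forms and O9-C3 forms. Channel 2 pairs the atoms the other way round: `C[C:1](=O)[OH:9].N[C:5](O)=[CH2:3]>>C[C:1](=O)[CH2:3][C:5](N)(O)[OH:9]`. Here C1-C3 forms and O9-C5 forms. Channel 3 has the bonds of channel 1, `C[C:1](=O)[OH:9].N[C:5](O)=[CH2:3]>>C[C:1](=O)[C@@:5](N)(O)[CH2:3][OH:9]`, and its product is drawn with a set configuration at C5: `C[C:1](=O)[C@@:5](N)(O)[CH2:3][OH:9]`. Channels 1 and 3 are one and the same reaction, which gives both enantiomers, and any gap between their numbers comes only from the shapes of the structures computed, not from the hand or stereo mark drawn. In every channel C5-C3 drops to a single bond.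

What might one expect from the structures alone? The forecaster reasoned that the amino and hydroxyl groups on C5 would push electron density onto C3. It reasoned that C3 would be the nucleophilic end and that C5 could stabilise positive charge. The forecaster thought that C1 would be the electrophilic carbon and that O9 would be the nucleophilic, departing oxygen. Channel 2 should then pair C3 with C1 and put O9 on C5, and every charge shift should go the way the substituents want. The forecaster argued that channels 1 and 3 would invert that pairing, and that the mismatch should raise their barriers. It thought that the transition states of channels 1 and 3 would be effectively mirror images. The forecaster expected that their barriers would lie very close, with channel 1 marginally lower. It judged that the barriers would rise in the order channel 2, channel 1, channel 3.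

Barriers are counted from the separate reactants, each as the data set optimised it on its own; unless something else is named they are given in electronic energy, in the gas phase, at B3LYP-D3/TZVP. The energies are the RGD1 data set's own, at B3LYP-D3/TZVP; the set assigned each saddle point to its reaction with a trained classifier and reports no path followed from any of them at a DFT level; bond orders and charges are ours, at B3LYP-D3(BJ)/def2-SVP on the data set's geometries. The blind forecast that the barriers would rise in the order channel 2, channel 1 and channel 3 holds: in rising order of the barrier in electronic energy at B3LYP-D3/TZVP in the gas phase (above the separate reactants, each as the data set optimised it on its own): channel 2, 31.7 kcal/mol; channel 1, 57.6 kcal/mol; channel 3, 61.0 kcal/mol. At this level the barriers of channels 1 and 3 lie further apart than forecast, but their gap and order reflect only the different shapes computed for one reaction, not a choice between products.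

Channel 2 has the smallest barrier of the channels told here, and the barrier in electronic energy at B3LYP-D3/TZVP in the gas phase (above the separate reactants, each as the data set optimised it on its own) of channel 2 lies 25.9 kcal/mol below that of channel 1. Now channel 3 against channel 2: the barrier in electronic energy at B3LYP-D3/TZVP in the gas phase (above the separate reactants, each as the data set optimised it on its own) of channel 3 lies 29.3 kcal/mol above that of channel 2.

What separates the saddle points? The bond orders are of Wiberg's kind, in the IAO basis and the charges are IAO charges, at B3LYP-D3(BJ)/def2-SVP on the data set's geometries. The transition state is central in all three channels. Take channel 1: the three forming and breaking bonds have made 44% of their change in bond order on average at the transition state of channel 1. Bond by bond, at the transition state of channel 1, O9-C3 is less advanced than C1-C5, and at the transition state of channel 1, C1-O9 and O9-C3 are about equally far along. Channel 3 comes next: the three forming and breaking bonds have made 45% of their change in bond order on average at the transition state of channel 3, and at the transition state of channel 3, C1-O9 and O9-C3 are about equally far along. Now channel 2: the three forming and breaking bonds have made 50% of their change in bond order on average at the transition state of channel 2. Bond against bond there, at the transition state of channel 2, C1-C3 is further along than O9-C5, and C1-C3 is further along than C1-O9 at the transition state of channel 2.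

How even is the change across the bonds? In rising order of the synchronicity at the transition state: channel 2, 0.69; channel 1, 0.88, and channel 3, 0.91, about the same.

Where does the charge sit at these saddle points? The acid's carbon carries 0.45 e on C1 at the transition state of channel 1, 0.44 e on C1 at the transition state of channel 2 and 0.45 e on C1 at the transition state of channel 3. The two carbons of C5-C3 carry -0.07 e on C3 at the transition state of channel 1 and 0.21 e on C5. Next to these stand 0.48 e on C5 at the transition state of channel 2 and -0.35 e on C3. Then come -0.10 e on C3 at the transition state of channel 3 and 0.21 e on C5. Turning to the oxygen: in rising order of the charge on O9 at the transition state: channel 2, -0.70 e; channel 1, -0.54 e, and channel 3, -0.54 e, about the same.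

Last come the products, and you can set their energies out in a row: in rising order of the reaction energy in electronic energy at B3LYP-D3/TZVP in the gas phase (between the molecules of the two sides, each as the data set optimised it on its own): channel 2, -16.1 kcal/mol; channel 1, -6.2 kcal/mol; channel 3, -3.7 kcal/mol. Does the reaction energy go along with the barrier among these channels?

Among the three channels, the reaction energy rises with the barrier in electronic energy at B3LYP-D3/TZVP in the gas phase.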